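In `C[Si](C)(C)[N:6]=[N+:8]=[N-:7].Cl[C:2]#[CH:1]>>C[Si](C)(C)[n:6]1[n:8][n:7][c:2](Cl)[cH:1]1` the bonds to be made are N6-C1 and N7-C2, and none has to be broken outright. The step drawn here, read from left to right, is a 1,3-dipolar cycloaddition of an azide to an alkyne. The azide, `C[Si](C)(C)[N:6]=[N+:8]=[N-:7]`, is a chain of three nitrogen atoms. N6 carries the trimethylsilyl group, N8 is the middle atom with the formal plus charge, and N7 is the end atom with the formal minus charge. The alkyne, `[CH:1]#[C:2]Cl`, has just two carbons, joined by the triple bond C1-C2: C1 bears a hydrogen and C2 bears a chlorine. The new bonds pair the silylated N6 with the hydrogen-bearing C1, and the end atom N7 with the chlorine-bearing C2. The product, `C[Si](C)(C)[n:6]1[cH:1][c:2](Cl)[n:7][n:8]1`, is a triazole, a five-membered ring that runs N6, N8, N7, C2, C1 and back to N6. C1-C2 starts as a triple bond and ends as a ring bond. N6-N8 and N8-N7 are drawn as double bonds in the azide and as ring bonds in the product, which carries no formal charges as drawn. One level serves throughout, B3LYP-D3(BJ)/def2-SVP, and the energies are electronic; each barrier stands above the separated molecules; no structure was relaxed in a solvent model: each such model acts on the gas-phase geometries as they are. The barrier of this step is 18.1 kcal/mol in the gas phase, 18.9 kcal/mol in a conductor-like polarizable continuum model of acetonitrile: a change of +0.8 kcal/mol. Taking the 486 counted steps of the class together, the median shift of the barrier is +2.0 kcal/mol; eight of ten lie between +1.0 kcal/mol and +3.1 kcal/mol; this step is one of the counted; it lies below that span. If a further step of this class is in question, to get the barrier in the conductor-like model of acetonitrile, add 2.0 kcal/mol to the one in the gas phase, plus or minus 1.1 kcal/mol, the span's greatest distance from the median; the margin tells how well the one medium's barrier can stand in for the other's, nothing on the continuum model's accuracy; with 1.1 kcal/mol of margin on 2.0 kcal/mol, eight cases of ten share the sign of the shift, while its size runs from +1.0 kcal/mol to +3.1 kcal/mol. This step's barrier by the rule is 18.1 kcal/mol plus 2.0 kcal/mol, which is 20.1 kcal/mol; in the conductor-like model of acetonitrile the calculation finds 18.9 kcal/mol; the gap, 1.2 kcal/mol, lies outside the margin; with nothing added the gap would be 0.8 kcal/mol: on this step the rule does worse than leaving the barrier as it is.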